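Notes to self, groups first, with the step as drawn: `CC[N+:1](=[CH2:8])[O-:2].CCS(=O)(=O)[C:3]#[N:4]>>CCS(=O)(=O)[C:3]1=[N:4][CH2:8][N:1](CC)[O:2]1`. N1 carries an ethyl group and is bonded to both O2 and the methylene carbon C8, while C3 carries an ethylsulfonyl group and N4 has no substituent at all. The step drawn here, read from left to right, is a 1,3-dipolar cycloaddition of a nitrone to a nitrile. The left side holds two separate molecules. In the nitrone, N1 has a double bond to C8 and a single bond to O2, with a formal plus on N1 and a formal minus on O2. In the nitrile, sulfur bears two oxo oxygens, the ethyl group and C3, and C3 has a triple bond to N4. The right side holds one molecule, built on a five-membered ring whose members run C3, N4, C8, N1, O2 and back to C3. Two bonds are new there. C8-N4 forms between the methylene carbon and the nitrile nitrogen, and O2-C3 forms between the nitrone oxygen and the nitrile carbon. No bond drawn on the left is missing on the right. C8-N1 drops to a single bond. N4-C3, triple on the left, is the ring's one double bond on the right. The formal charges on N1 and O2 are gone in the product. All energies are electronic energies in the gas phase; one set of geometries, optimised at B3LYP-D3(BJ)/def2-SVP, serves both levels; reaction energies are differences between the separate, relaxed molecules of the two sides. This step's reaction energy is -32.7 kcal/mol at M06-2X/def2-TZVP and -33.6 kcal/mol at ωB97M-V/def2-TZVP: the reaction energy shifts by -0.9 kcal/mol. Within the class, over 67 counted steps, the median shift is -1.9 kcal/mol and eight of ten fall between -2.5 kcal/mol and -1.3 kcal/mol; among those counted, this step lies over that span. For a further step of this class, its reaction energy at M06-2X/def2-TZVP less 1.9 kcal/mol stands for the one at ωB97M-V/def2-TZVP, usually to within 0.6 kcal/mol, that span's farthest reach from its median; that margin is on the change of level alone. On this step: -32.7 kcal/mol less 1.9 kcal/mol gives -34.6 kcal/mol, against -33.6 kcal/mol at ωB97M-V/def2-TZVP; the difference, 1.0 kcal/mol, is outside the margin.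

How often such an estimate holds was counted on some computed cases of the class; for further cases it may hold less often.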